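`COC(=O)C[C@:1]12O[C@H:3]([CH:2]=[CH:5]1)[C:4](C(F)(F)F)=[C:9]2C(F)(F)F`

The group that varies sits on C1, and it is the only difference: (methoxycarbonyl)methyl in `COC(=O)C[C@@:1]12[CH:5]=[CH:2][C@@H:3](O1)[C:4](C(F)(F)F)=[C:9]2C(F)(F)F`, 3-fluorophenyl in `Fc1cccc([C@@:1]23[CH:5]=[CH:2][C@@H:3](O2)[C:4](C(F)(F)F)=[C:9]3C(F)(F)F)c1`. C1 is a bridgehead, tied through the bridging oxygen to the second bridgehead, C3, which carries a hydrogen. C2 and C5 share a double bond between the bridgeheads, and so do C4 and C9, each of which carries a trifluoromethyl group. Two bonds break, C1-C9 and C3-C4, so the varied group stands directly on an atom that loses a bond. C1, C5, C2, C3 and the bridging oxygen end up as the furan ring of `COC(=O)Cc1ccco1` or `Fc1cccc(-c2ccco2)c1`, and C4 and C9 leave as the triple bond of the alkyne `FC(F)(F)C#CC(F)(F)F`.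

What would that one change do to the barrier? The forecaster reasoned that the aryl ring could conjugate with the forming furan at the transition state. The forecaster argued that the same ring could conjugate with nothing on the tetrahedral bridgehead of the reactant. The forecaster thought that a saturated methylene would insulate the ester group from C1. The forecaster expected the 3-fluorophenyl member to have the lower barrier, and it guessed a size for the gap.

The level is ωB97M-V/def2-TZVP//B3LYP-D3(BJ)/def2-SVP in the gas phase and the energies are given in electronic energy, unless something else is named; a barrier is counted from the reactant at its lowest located minimum. The blind forecast that the 3-fluorophenyl member would have the lower barrier holds: the barrier in electronic energy above the reactant at its lowest located minimum at ωB97M-V/def2-TZVP//B3LYP-D3(BJ)/def2-SVP in the gas phase for the 3-fluorophenyl member, 35.7 kcal/mol, is lower than that for the (methoxycarbonyl)methyl member, 38.2 kcal/mol. On the size of the gap, the blind forecast of 1.5 kcal/mol for the gap by which the 3-fluorophenyl member would lie below the other, both barriers taken in electronic energy above the reactant at its lowest located minimum at ωB97M-V/def2-TZVP//B3LYP-D3(BJ)/def2-SVP in the gas phase, came out 1.0 kcal/mol too small, which counts as a hit. In the calculation, the barrier in electronic energy above the reactant at its lowest located minimum at ωB97M-V/def2-TZVP//B3LYP-D3(BJ)/def2-SVP in the gas phase of the (methoxycarbonyl)methyl member lies 2.5 kcal/mol above that of the 3-fluorophenyl member.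

The bond to ask about next is C1-C9, the one on the carbon that carries the varied group. C1-C9 at the transition state of the (methoxycarbonyl)methyl member, 2.27 Å, is shorter than that bond at the transition state of the 3-fluorophenyl member, 2.35 Å. The bond orders are of Wiberg's kind, in the IAO basis, at B3LYP-D3(BJ)/def2-SVP. The share of its change in bond order that C1-C9 has made at the transition state of the 3-fluorophenyl member, 71%, and that at the transition state of the (methoxycarbonyl)methyl member, 67%, are about the same.

The other breaking bond is C3-C4, at the second bridgehead. C3-C4 at the transition state of the (methoxycarbonyl)methyl member, 2.12 Å, is longer than that bond at the transition state of the 3-fluorophenyl member, 2.02 Å, and the share of its change in bond order that C3-C4 has made at the transition state of the (methoxycarbonyl)methyl member, 60%, is larger than that at the transition state of the 3-fluorophenyl member, 54%.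

Inside each member the two breaking bonds can also be set against each other. C1-C9 at the transition state of the 3-fluorophenyl member, 2.35 Å, is longer than C3-C4, 2.02 Å. C3-C4 at the transition state of the (methoxycarbonyl)methyl member, 2.12 Å, is shorter than C1-C9, 2.27 Å. Along the path, the transition state is late in both members. At the end of the step, the reaction energy in electronic energy between the separate, relaxed molecules of the two sides at ωB97M-V/def2-TZVP//B3LYP-D3(BJ)/def2-SVP in the gas phase for the (methoxycarbonyl)methyl member, 27.6 kcal/mol, is higher than that for the 3-fluorophenyl member, 23.6 kcal/mol.

Does the C1-C9 distance at the transition state go along with the barrier in this pair?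

In this pair the lower barrier in electronic energy above the reactant at its lowest located minimum at ωB97M-V/def2-TZVP//B3LYP-D3(BJ)/def2-SVP in the gas phase goes with the longer C1-C9 distance at the transition state.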